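Which groups sit on the reacting atoms? In `CO[C:7]1([OH:8])O[CH2:5]1`, a three-membered ring of C5, C7 and one oxygen, the ring carbon C7 bears a methoxy group and the hydroxyl group O8-H8, and C5 is a methylene end bonded to C7 and to the ring oxygen. Its partner is formaldehyde, `[O:3]=[CH2:9]`, with C9 doubly bonded to O3. The product drawn is `CO[C:7](O[CH2:5][CH2:9][OH:3])=[O:8]`. The bonds that change in this step: a carbon-carbon bond forms, a hydrogen-oxygen bond forms, a carbon-carbon bond breaks, a hydrogen-oxygen bond breaks, a carbon-oxygen single bond becomes a double bond and a carbon-oxygen double bond becomes a single bond; the members of its class, steps that start from two molecules, drawn from a public data set and recomputed here, share this pattern. The class takes in which changing bonds share an atom and leaves out all else in a structure; in size the members go up to 10 non-hydrogen atoms.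

Which bonds are made and which are lost? C5-C9 forms, joining the methylene end of the ring to the carbon of formaldehyde. C5-C7 breaks, and this opens the three-membered ring. O8-H8 breaks and O3-H8 forms, handing H8 from the hydroxyl group on C7 to the oxygen of formaldehyde. C7-O8 rises to a double bond, and C9-O3 drops to a single bond.

What do the reacting atoms make up at the saddle point? There C5, C9, O3, H8, O8 and C7 form a ring of six atoms.

What is new in the product? C7 is now the carbon of a carbonate, and the new hydroxyl group O3-H8 stands on C9, at the end of a chain through C5.

Barriers from the separated molecules, in electronic energy, in the gas phase, on geometries optimised at B3LYP-D3(BJ)/def2-SVP.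

The barrier of this step: 21.2 kcal/mol at B3LYP/def2-SVP; 16.2 kcal/mol at B3LYP-D3(BJ)/def2-SVP; the move, -5.0 kcal/mol. For that change the class's median is -6.4 kcal/mol over 119 steps computed alike; eight of ten lie between -8.1 kcal/mol and -5.0 kcal/mol; this step lies at the upper edge of that span. For a next step computed alike expect the barrier at B3LYP-D3(BJ)/def2-SVP within 1.7 kcal/mol of its barrier at B3LYP/def2-SVP plus the class's median: the sum lay that near in eight of ten or more of the steps counted. 5.0 kcal/mol is this step's miss with nothing added, 1.4 kcal/mol its miss with the median added (21.2 kcal/mol gives 14.8 kcal/mol, against 16.2 kcal/mol at B3LYP-D3(BJ)/def2-SVP); the second is within the allowance. The 119 steps counted include this step.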